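Look at the two molecules on the board, `C[C:1]#[N+:3][CH2-:8]` and `COC(=O)O[CH:6]=[C:2](C)C`. In the first, C1 carries a methyl group and is joined to N3, which bears the formal positive charge, while C8 is a methylene end with the formal negative charge. In the second, C6 carries a hydrogen and the oxygen of the carbonate group, and C2 carries two methyl groups. What becomes of them? The reaction as drawn is `C[C:1]#[N+:3][CH2-:8].COC(=O)O[CH:6]=[C:2](C)C>>COC(=O)O[C@H:6]1[CH2:8][N:3]=[C:1](C)[C:2]1(C)C`. C1-C2 forms, C8-C6 forms, C1-N3 drops to a double bond, and C2-C6 drops to a single bond. The product carries a five-membered ring.

The step drawn here, read from left to right, is a 1,3-dipolar cycloaddition of a nitrile ylide to an alkene.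

How high should the climb be? The forecaster reasoned that this dipole should react readily because its anionic end at C8 sits at very high energy. It reasoned that the oxygen on C6 would make the alkene a poor partner for the ylide. The forecaster expected a further cost from building a quaternary centre at C2. The forecaster concluded that the barrier should lie above those of unhindered additions of such ylides.

And the energy of the whole step? The forecaster reasoned that the step would trade two weak pi bonds for two carbon-carbon single bonds. It expected a negative reaction energy, with some of the gain eaten by the methyl groups around the new ring.

Now you need a convention: energies are given in electronic energy at ωB97M-V/def2-TZVP//B3LYP-D3(BJ)/def2-SVP in the gas phase and a barrier is counted from the separated molecules, unless something else is named. How high is the saddle point? The calculation finds a barrier that comes to 9.2 kcal/mol above the separated molecules, in electronic energy at ωB97M-V/def2-TZVP//B3LYP-D3(BJ)/def2-SVP in the gas phase. The blind forecast of 17.0 kcal/mol for the barrier in electronic energy above the separated molecules at ωB97M-V/def2-TZVP//B3LYP-D3(BJ)/def2-SVP in the gas phase turned out 7.8 kcal/mol too high.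

That is the bare electronic number, so what comes next on the ladder? Zero-point energy gives a barrier that comes to 10.1 kcal/mol above the separated molecules, in electronic energy with zero-point energy at ωB97M-V/def2-TZVP//B3LYP-D3(BJ)/def2-SVP in the gas phase. Enthalpy brings a barrier that comes to 9.7 kcal/mol above the separated molecules, in enthalpy at ωB97M-V/def2-TZVP//B3LYP-D3(BJ)/def2-SVP in the gas phase.

What is a free energy of activation? It is the height of the saddle point that sets how fast a step runs once thermal motion is counted in. The first such value on the ladder is a barrier that comes to 22.7 kcal/mol above the separated molecules, in free energy (harmonic, 1 atm) at ωB97M-V/def2-TZVP//B3LYP-D3(BJ)/def2-SVP in the gas phase. Treat the low modes after Grimme and you have a barrier that comes to 23.3 kcal/mol above the separated molecules, in free energy (low modes after Grimme, 1 atm) at ωB97M-V/def2-TZVP//B3LYP-D3(BJ)/def2-SVP in the gas phase. Go to the other standard state in the harmonic treatment and you find a barrier that comes to 20.8 kcal/mol above the separated molecules, in free energy (harmonic, 1 M) at ωB97M-V/def2-TZVP//B3LYP-D3(BJ)/def2-SVP in the gas phase. The same step with the Grimme low modes leaves a barrier that comes to 21.4 kcal/mol above the separated molecules, in free energy (low modes after Grimme, 1 M) at ωB97M-V/def2-TZVP//B3LYP-D3(BJ)/def2-SVP in the gas phase.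

Where does the step lead? The path ends with a -63.0 kcal/mol reaction energy between the minima at the two ends of the path, in electronic energy at B3LYP-D3(BJ)/def2-SVP in the gas phase. The same two minima give a -73.0 kcal/mol reaction energy between the minima at the two ends of the path, in electronic energy at ωB97M-V/def2-TZVP//B3LYP-D3(BJ)/def2-SVP in the gas phase. The two sides also show a -77.1 kcal/mol reaction energy between the separate, relaxed molecules of the two sides, in electronic energy at ωB97M-V/def2-TZVP//B3LYP-D3(BJ)/def2-SVP in the gas phase. The blind forecast of -50.0 kcal/mol for the reaction energy in electronic energy between the separate, relaxed molecules of the two sides at ωB97M-V/def2-TZVP//B3LYP-D3(BJ)/def2-SVP in the gas phase turned out 27.1 kcal/mol too high.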